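Bonds to make in `C=CC[N:7]=[N+:9]=[N-:1].COB(OC)[C:2]#[CH:8]>>C=CC[n:7]1[n:9][n:1][c:2](B(OC)OC)[cH:8]1`: N7-C8 and N1-C2, two new bonds. No bond has to break outright. Three bonds stay in place and change character. N7-N9 and N9-N1 are drawn as double bonds in the azide and as ring bonds in the product, and C8-C2 is drawn as a triple bond in the alkyne and as a ring bond in the product.

Azide side: N7 carries the allyl group through its methylene end, N9 is the middle nitrogen with the formal plus charge, and N1 is the terminal nitrogen with the formal minus charge. Alkyne side: C2 bears the boron atom with its two methoxy groups, and C8 bears the one hydrogen. Note the pairing: the allyl-bearing nitrogen meets the hydrogen-bearing carbon, and the terminal nitrogen meets the boron-bearing carbon. The product is a ring of five atoms, three nitrogens in a row and two carbons, and as drawn it has no formal charges. At the saddle point the reacting atoms N7, N9, N1, C2 and C8 form a ring of five atoms. The allyl carbon-carbon double bond and the two methoxy groups come through unchanged as drawn, so they stay out of the bookkeeping. How high is the climb to that saddle point?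

Energies are electronic, at B3LYP-D3(BJ)/def2-SVP; the barrier is counted from the complex of the two partners; each number in a solvent rests on single points at the gas-phase geometries and is set against the gas phase; 0.5 kcal/mol or less counts as about the same.

The calculation gives this step a barrier of 16.9 kcal/mol in the gas phase.

In the conductor-like model acetonitrile leaves the barrier unchanged to the tenth of a kcal/mol and toluene raises it by 0.1 kcal/mol: both count as about the same as in the gas phase.

C8 keeps its hydrogen on both sides of the arrow.

In SMD acetonitrile lowers the barrier by 0.6 kcal/mol and toluene lowers it by 0.8 kcal/mol.

C2 keeps its boron atom on both sides of the arrow.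

For toluene SMD leaves the barrier 0.9 kcal/mol below the conductor-like model's, the larger of the two gaps between the models.

N9 starts as the middle nitrogen of the azide and ends up in the ring between N7 and N1.

Charges are IAO charges.

The labelled atoms are the three azide nitrogens N7, N9 and N1 and the two alkyne carbons C2 and C8, and the bonds that change at them are the new bonds N7-C8 and N1-C2 plus the existing N7-N9, N9-N1 and C8-C2, which end up as ring bonds.

Signs aside, the labelled atoms bear 0.28 e less charge at the transition state than at the reactant end of the path.

Take 100 steps computed alike whose labelled atoms bear over 0.10 e less charge, signs aside, at the transition state: acetonitrile in the conductor-like model lowers the barrier in 31 of them, leaves it about the same in 36 and raises it in 33; this step is among the 36 with about the same barrier; in SMD acetonitrile lowers this step's barrier.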